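`CO[C@H:6]1[CH:7]=[C:3](OC(C)(C)C)[C:9]1=O`

A methoxy group and a hydrogen sit on C6, a tert-butoxy group sits on C3, C7 bears one hydrogen, and C9 is a carbonyl carbon in the four-membered ring of the reaction `CO[C@H:6]1[CH:7]=[C:3](OC(C)(C)C)[C:9]1=O>>CO/[CH:6]=[CH:7]/[C:3](OC(C)(C)C)=[C:9]=O`. C9 is bonded to both C3 and C6 in the ring, and the drawn ring double bond joins C3 and C7. Across the arrow, C9-C6 breaks and the ring is gone. C7-C6 rises to a double bond, C9-C3 rises to a double bond, and C3-C7 drops to a single bond. The methoxy group now stands at the end of an open chain, the tert-butoxy group stays on C3, and C9 is bonded to C3 and its oxygen alone.

The step drawn here, read from left to right, is an electrocyclic ring opening of a cyclobutenone to a vinylketene.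

How high is the saddle point of this step? Does that height stay put when the bare electronic energy gives way to the other kinds of energy that can be quoted for the same structure? How far do the treatment of the low modes and the standard state move the number?

Barriers are counted from the reactant at its lowest located minimum; unless something else is named they are given in electronic energy, in the gas phase, at ωB97M-V/def2-TZVP//B3LYP-D3(BJ)/def2-SVP. The ladder starts from the bare electronic energy, with a barrier in electronic energy above the reactant at its lowest located minimum at ωB97M-V/def2-TZVP//B3LYP-D3(BJ)/def2-SVP in the gas phase that comes to 30.3 kcal/mol. The next rung carries the zero-point energy and stands at a barrier in electronic energy with zero-point energy above the reactant at its lowest located minimum at ωB97M-V/def2-TZVP//B3LYP-D3(BJ)/def2-SVP in the gas phase that comes to 28.7 kcal/mol. Enthalpy comes next, as a barrier in enthalpy above the reactant at its lowest located minimum at ωB97M-V/def2-TZVP//B3LYP-D3(BJ)/def2-SVP in the gas phase that comes to 28.7 kcal/mol. The first free energy uses harmonic modes and appears as a barrier in free energy (harmonic, 1 atm) above the reactant at its lowest located minimum at ωB97M-V/def2-TZVP//B3LYP-D3(BJ)/def2-SVP in the gas phase that comes to 28.7 kcal/mol. A changed treatment of the low modes yields a barrier in free energy (low modes after Grimme, 1 atm) above the reactant at its lowest located minimum at ωB97M-V/def2-TZVP//B3LYP-D3(BJ)/def2-SVP in the gas phase that comes to 28.6 kcal/mol.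

The standard state of a free energy names the pressure or, for dissolved species, the concentration at which every species is taken. The molar standard state with harmonic modes leads to a barrier in free energy (harmonic, 1 M) above the reactant at its lowest located minimum at ωB97M-V/def2-TZVP//B3LYP-D3(BJ)/def2-SVP in the gas phase that comes to 28.7 kcal/mol. The low-mode treatment on that standard state arrives at a barrier in free energy (low modes after Grimme, 1 M) above the reactant at its lowest located minimum at ωB97M-V/def2-TZVP//B3LYP-D3(BJ)/def2-SVP in the gas phase that comes to 28.6 kcal/mol.

Each rung can also be told as a shift away from the bare electronic energy. For the zero-point energy, going from electronic energy to electronic energy with zero-point energy at B3LYP-D3(BJ)/def2-SVP in the gas phase lowers the barrier, counted from the reactant at its lowest located minimum, by 1.6 kcal/mol. For enthalpy, going from electronic energy to enthalpy at B3LYP-D3(BJ)/def2-SVP in the gas phase lowers the barrier, counted from the reactant at its lowest located minimum, by 1.5 kcal/mol. For the harmonic free energy, going from electronic energy to free energy (harmonic, 1 atm) at B3LYP-D3(BJ)/def2-SVP in the gas phase lowers the barrier, counted from the reactant at its lowest located minimum, by 1.6 kcal/mol. For the molar standard state with the low-mode treatment, going from electronic energy to free energy (low modes after Grimme, 1 M) at B3LYP-D3(BJ)/def2-SVP in the gas phase lowers the barrier, counted from the reactant at its lowest located minimum, by 1.7 kcal/mol.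

The last question is where the step leads. The opening has a reaction energy of 8.0 kcal/mol in electronic energy between the minima at the two ends of the path at B3LYP-D3(BJ)/def2-SVP in the gas phase. The step carries a reaction energy of 9.9 kcal/mol in electronic energy between the minima at the two ends of the path at ωB97M-V/def2-TZVP//B3LYP-D3(BJ)/def2-SVP in the gas phase.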